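Bonds to make and break in `C[CH:3](C)[NH:5][CH:2]=[O:1]>>[H]/[N:5]=[CH:2]/[O:1][CH:3](C)C`: C3-O1 has to be made, C3-N5 has to be broken. The bonds that change in this step: a carbon-oxygen bond forms, a carbon-nitrogen bond breaks, a carbon-nitrogen single bond becomes a double bond and a carbon-oxygen double bond becomes a single bond; the members of its class, steps that start from one molecule, drawn from two public data sets and recomputed here, share this pattern. In the steps of one class the same bonds change and the same ones share an atom; the members have at most 10 non-hydrogen atoms.

The reactant is a formamide with an isopropyl group on nitrogen, a single neutral molecule as drawn. C2 is the formyl carbon: it bears one hydrogen, a double bond to O1 and a single bond to N5. N5 is a secondary amide nitrogen, bonded to C2 and C3 and bearing one hydrogen. C3 is the central carbon of the isopropyl group, with two methyl groups and one hydrogen on it. O1 is a carbonyl oxygen, bonded to C2 alone. C2 stands between N5 and O1, and these two atoms are the two ends of the amide unit. At the saddle point the reacting atoms C3, N5, C2 and O1 form a ring of four atoms. The product is an imidate, the isopropyl ester of formimidic acid: O1 now bears C2 and C3 through single bonds, N5 bears one hydrogen and a double bond to C2, and C3 sits on oxygen.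

On geometries from B3LYP-D3(BJ)/def2-SVP throughout: electronic energies in the gas phase, with barriers from the minimum at the reactant end of the path. -3.3 kcal/mol: by so much this step's barrier moves from M06-2X/def2-TZVP, 73.8 kcal/mol, to ωB97M-V/def2-TZVP, 70.5 kcal/mol. The class's own record, 122 steps computed alike: a median move of -2.3 kcal/mol, eight of ten from -3.6 kcal/mol to -1.6 kcal/mol: this step lies inside that span. For a next step of this class computed alike: add the class's median to the barrier at M06-2X/def2-TZVP and allow for 1.3 kcal/mol: in eight of ten or more of these steps the sum lay that near the barrier at ωB97M-V/def2-TZVP. 3.3 kcal/mol is this step's miss with nothing added, 1.0 kcal/mol its miss with the median added (73.8 kcal/mol gives 71.5 kcal/mol, against 70.5 kcal/mol at ωB97M-V/def2-TZVP); the second is within the allowance. This step is itself among the 122 steps counted.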